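`c1cc([C:1](=[O:2])[SiH3:9])ccn1`

Look at Si9-O2 and Si9-C1 in `c1cc([C:1](=[O:2])[SiH3:9])ccn1>>c1cc([C:1][O:2][SiH3:9])ccn1`: which one is made, and which one is broken? As drawn, from left to right, this step is a 1,2-shift of silicon from carbon to oxygen in an acylsilane. Si9-O2 is the new bond, and Si9-C1 is lost. What do you have on the two sides? On the left stands `[O:2]=[C:1]([SiH3:9])c1ccncc1`, a pyridine ring bearing the carbonyl carbon C1 at the position opposite the ring nitrogen; C1 is double-bonded to O2 and singly bonded to Si9, and Si9 bears three hydrogens. On the right stands `[SiH3:9][O:2][C:1]c1ccncc1`, where O2 bridges C1 and Si9. What becomes of C1-O2? It drops to a single bond. And what is left at C1? Count the bonds there and you find two, one to the ring and one to O2, with no hydrogen and no formal charge drawn: C1 is drawn as a carbene carbon. Both molecules are neutral as drawn.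

The class is one in which one molecule becomes another; the level is B3LYP-D3(BJ)/def2-SVP in the gas phase, for geometries and harmonic frequencies too; both reaction energies are taken between the reactant and the product, each at its lowest located minimum, the reactant side's energy being taken off the product side's; each species counts as an ideal gas at 1 atm, 298.15 K. In electronic energy the reaction energy is 33.5 kcal/mol, in free energy 33.4 kcal/mol: this step's correction comes to -0.1 kcal/mol. The correction splits into -0.3 kcal/mol from zero-point energy and thermal enthalpy and +0.2 kcal/mol from the entropy term. Class aside, over 14,077 computed steps in which one molecule becomes another, none larger than 26 non-hydrogen atoms, the middle one of the corrections is 0.0 kcal/mol; four in five stay between -1.7 kcal/mol and +2.8 kcal/mol; where no class is known, nothing is added to the electronic reaction energy; keep a margin of 2.8 kcal/mol. Within the class, over 105 counted steps, the correction has its median at -0.8 kcal/mol; -1.5 kcal/mol to -0.1 kcal/mol holds four of five; this step's own correction lies at the upper end of that range. The finer rule puts the reaction energy in free energy of a further step of the class at its electronic reaction energy less 0.8 kcal/mol, margin 0.7 kcal/mol, that range's farthest reach from its median; the two margins come from how far the corrections scatter; the error of the level itself is in neither. Here the rule by the count of molecules leaves 33.5 kcal/mol as it stands, and the calculation gives 33.4 kcal/mol: a gap of 0.1 kcal/mol, inside that rule's margin of 2.8 kcal/mol. The class's rule, worked likewise: 33.5 kcal/mol less 0.8 kcal/mol gives 32.7 kcal/mol, 0.7 kcal/mol from the computed 33.4 kcal/mol, inside the class's margin of 0.7 kcal/mol; here the coarser rule comes nearer.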